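Given the reaction `c12nc(n(c1cccc2)CCOCC)N1CC[N:4](CCC1)CCC.C[CH2:9][Br:2]>>CCC[N@@+:4]1([CH2:9]C)CCCN(c2nc3ccccc3n2CCOCC)CC1.[Br-:2]`, the forecaster thought of charge before anything else: two neutral molecules should become an ion pair. As drawn, the step is an SN2 attack on an alkyl halide by a tertiary amine. The substrate holds a seven-membered ring with two nitrogen atoms. One of these ring nitrogens bears a propyl chain, and the other bears a fused bicyclic ring system with an ether side chain. In the drawn product N4 is a quaternary nitrogen with a formal positive charge, and bromide stands apart as an anion. Between the drawn sides, N4-C9 forms and C9-Br2 breaks.

The forecaster reasoned that N4 would be a fairly strong donor with an accessible lone pair. The forecaster expected its three carbon substituents and the methyl group on C9 to raise the barrier relative to a simple methyl halide and a small amine. The forecaster argued that the large substrate should hold the departing bromide by electrostatic contact and dispersion and that this attraction would lower the barrier noticeably. For the geometry, the forecaster reasoned that the charges should separate a good deal before the energy turned over. The forecaster expected C9-Br2 to be stretched well past a normal length. N4-C9 should be fairly short yet clearly longer than a finished ammonium bond. The forecaster judged that the same substituents would keep it a little long.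

How high does the step stand in the calculation? The neural network potential OrbMol v2 yielded both geometries and energies. Counting starts at the separated molecules, with gas-phase electronic energy, save where noted. This step carries a 21.4 kcal/mol barrier. The blind guess of 20.0 kcal/mol for the barrier turned out 1.4 kcal/mol too low. The barrier rests on a single initial conformer.

What does the saddle point look like? Charges and Wiberg bond orders are from GFN2-xTB. The computed structure shows an angle N4-C9-Br2 of 161° in the transition structure. The two bonds on either side of C9 show an N4-C9 bond order of 0.33 in the transition structure and a C9-Br2 bond order of 0.55.

Now the lengths, with the bond to bromine taken up here. The reactant side has C9-Br2 measuring 1.95 Å at the path's reactant end. The saddle point shows C9-Br2 of length 2.50 Å in the transition structure. The guess of 2.55 Å for C9-Br2 ended up 0.05 Å too long. For the bond to nitrogen, the product has an N4-C9 length of 1.52 Å in the path's last minimum. The saddle point has N4-C9 of length 2.03 Å at the transition state. The forecast of 2.08 Å for N4-C9 was 0.05 Å too long. The potential approximates ωB97M-V in def2-TZVPD.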